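A: Start with the groups flanking the moving bond of molecule A, `c12[c:6]([c:3]([c:4](cc1)[OH:9])-[c:1]1[cH:10][nH]c3ccc[cH:8][c:7]13)[cH:5]cc(c2)Br`, where a naphthalene with a bromine on its outer ring meets an indole whose ring nitrogen carries a hydrogen. Around C3-C1 of molecule A, C7 belongs to a fused ring, C10 bears a hydrogen, C4 bears a hydroxy group and C6 belongs to a fused ring.

B: First, a word on where every figure here comes from. Both geometries and energies were taken from a neural network potential named OrbMol v2. Now molecule B, `[c:13]1([S:11]C2(C(=O)O)CCC2)[n:17](-[c:14]2[cH:15]cc(C3CC3)c3cccc[c:18]23)[c:12]2cccnc2n1`, where nitrogen N17 of an imidazole ring fused to a pyridine ring is bonded to C14 of a naphthalene, and a cyclopropyl group sits opposite C14 on the same ring. Of the four atoms beside the axis of molecule B, C13 bears a sulfur substituent, C12 belongs to a fused ring, C18 belongs to a fused ring and C15 bears a hydrogen.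

A: Each shows a rotation about the bond that joins two aromatic rings, through the plane. What they share at the bond is this: each axis has a naphthalene at one end and a fused ring system containing nitrogen at the other, with a ring-fusion atom flanking it at both ends.

B: What differs there is the axis itself, as C3-C1 joins carbon to carbon, whereas N17-C14 joins nitrogen to carbon. The oxygen of molecule A hangs from the naphthalene, and the sulfur of molecule B hangs from the imidazole ring.

A: Which atoms pass each other as the rings go through?

B: At the saddle point C4 of molecule A faces C10 and C6 faces C7. At the saddle point C13 of molecule B faces C15 and C12 faces C18. A single way over the top was computed in each molecule, and more may exist.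

A: How far do the ring planes turn along the way? At the start the twist about C3-C1 of molecule A is about 60°, at the saddle point 16°, at the end about 60°. The angle between the two ring planes of molecule B goes from about 75° at the start to 20° in the transition state and to about 80° at the end. The torsion angle C4-C3-C1-C7 of molecule A measures 170° at the transition state.

B: Which contacts appear along the edges at the top?

A: Where C4 of molecule A passes C10, the nearest approach is O9···H10 at 2.05 Å. Where C6 of molecule A passes C7, the nearest approach is H5···H8 at 1.60 Å. On the edge where C13 of molecule B faces C15, the closest contact at the saddle point is S11···H15 at 2.32 Å.

B: The potential was fitted to ωB97M-V/def2-TZVPD. What happens to the frame of molecule A on the way up?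

A: At the start the angle C6-C3-C1 of molecule A is 121°, at the saddle point 126°, at the end 121°. C3-C1 of molecule A reads 1.50 Å at the saddle point, against 1.48 Å at the start and 1.48 Å at the end.

B: Gas-phase electronic energy is meant, measured from the starting form. The computation returns a saddle point 20.9 kcal/mol above the start for molecule A, and it gives a climb of 29.4 kcal/mol to the saddle point for molecule B. A single starting conformer stands behind each barrier.

A: How do the two ends of each turn compare? End minus start of molecule A comes to 0.0 kcal/mol, and the two count as level. The end minus the start of molecule B is 0.1 kcal/mol, too little to call one the lower.

B: The barrier of molecule B is 8.5 kcal/mol higher than that of molecule A.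

A: Keep the outlying parts in view: molecule A has its bromine on the ring that does not hold C3, while molecule B has its cyclopropyl group, a pyridine nitrogen, and a sulfur leading to a cyclobutane that bears a carboxylic acid. These molecules differ in more than the groups beside the axis.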